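The bonds to be made and broken can all be read from the labelled reaction `CC(=O)N(C)[CH:6]=[CH2:4].C[C:7](=[O:9])[O:8][OH:10]>>CC(=O)N(C)[C@@H:6]1[CH2:4][O:10]1.C[C:7]([OH:9])=[O:8]`. Three bonds form: C4-O10, C6-O10 and H10-O9. Two bonds break: O10-H10 and O10-O8. Three others change their order: C4-C6 drops to a single bond, C7-O9 drops to a single bond, and O8-C7 rises to a double bond.

The step drawn here, read from left to right, is an epoxidation of an alkene by a peracid (the Prilezhaev reaction).

What are the two molecules? The alkene is a vinyl group on an amide nitrogen, and its double bond runs between C6 and C4. The peracid is peracetic acid. Its C7 carries a methyl group, is doubly bonded to O9 and singly bonded to O8. O8 is bonded to O10, and O10 is bonded to H10.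

What sits at the reacting atoms? C4 is a methylene end: it bears two hydrogens and no other group. C6 bears one hydrogen and the nitrogen. That nitrogen carries a methyl group and an acetyl group, so the whole substituent of the alkene stands on C6. On the peracid, C7 bears its methyl group and stands next to O8 and O9, while O10 carries H10 and is joined to O8.

Where does O10 end up? It parts from O8 and is bonded to both C4 and C6. The product that holds it is an epoxide, a three-membered ring of two carbons and one oxygen. The nitrogen stays on C6, and the product is drawn with a defined configuration at C6.

Where does H10 end up? It parts from O10 and is bonded to O9. The carbonyl oxygen of the peracid, O9, is now the hydroxyl oxygen of acetic acid. O8, which linked C7 to O10, is now the carbonyl oxygen. C7 keeps its methyl group and both of these oxygens.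

All of these changes belong to the same step. A path runs from its saddle point down to both ends. How far have the bonds come at that saddle point?

Counted from the complex of the two partners, the energies are electronic, at B3LYP-D3(BJ)/def2-SVP in the gas phase; how far a bond has come is measured by the share made of its change in Wiberg bond order from end to end of the path. The barrier comes to 19.7 kcal/mol, the reaction energy to -47.6 kcal/mol. At the saddle point C4-O10 measures 2.01 Å (bond order 0.36), C6-O10 measures 2.41 Å (bond order 0.11), H10-O9 measures 1.67 Å (bond order 0.13), O10-H10 measures 1.00 Å (bond order 0.73) and O10-O8 measures 1.84 Å (bond order 0.51). There the several forming and breaking bonds have come 23% of their way on the mean; in its class, 120 steps computed alike, the median is 28% and eight of ten lie between 23% and 32%: this step lies at the lower edge of that span. Up to a reaction energy of -52.6 kcal/mol, their median, these steps make up the more downhill half, with saddle points at a median of 27%; the other half at 29%: in this class the bonds have come less far at the saddle points of the more downhill steps; this step is of the less downhill half. Beside two other classes computed alike, from the most downhill on, each with its median reaction energy and the median of how far the bonds have come at its saddle points: this step's class, 120 steps: -52.6 kcal/mol, 28%; a 1,3-dipolar cycloaddition of an azide to an alkene, 434 steps: -21.0 kcal/mol, 35%; a loss of carbon monoxide from a furan-2,3-dione to an alpha-oxoketene, 158 steps: +18.8 kcal/mol, 69%.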